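I start from what is drawn: `CC(C)[C:3](=[O:8])/[CH:2]=[CH:6]\[O:1][SiH:9](C)C>>CC(C)/[C:3]([O:8][SiH:9](C)C)=[CH:2]/[CH:6]=[O:1]`.

The forecaster reasoned that the cis arrangement across C2-C6 would bring O8 close to silicon. That thought comes before anything else, and I keep it in mind while I read the drawing for myself.

On the left, Si9 is bonded to O1, and O1 is bonded to C6. C6 is joined by a double bond to C2. C2 is joined to C3, and C3 holds the carbonyl oxygen O8. The chain from O1 to O8 therefore runs through C6, C2 and C3. The isopropyl group stays on C3 on both sides. The hydrogen and the two methyl groups stay on Si9 on both sides. On the right, Si9 is bonded to O8, and C6 is an aldehyde carbon with O1 as its carbonyl oxygen.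

Now I write down the changes. O8-Si9 forms. O1-Si9 breaks. C3-C2 rises to a double bond, and so does C6-O1. O8-C3 drops to a single bond, and so does C2-C6.

As drawn, from left to right, this step is a 1,5-shift of a silyl group between the two oxygens of a silyl enol ether of a 1,3-dicarbonyl compound.

I go back to the forecaster and follow it step by step. It pictured silicon bonded to both oxygens at once on the way across. It reasoned that silicon would accept a further ligand readily. It argued that a small silyl group with a hydrogen on silicon should be relatively electrophilic. That should lower the cost of reaching such an arrangement. The forecaster expected the barrier to come from the loss of floppiness on closing the ring and from the partial weakening of the two silicon-oxygen bonds.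

Next I take its view of the two ends. The forecaster judged the two sides to be nearly balanced. It reasoned that the product would gain a better conjugated enol ether at the carbon bearing the isopropyl group. It reasoned that the product would also give up a ketone carbonyl for an aldehyde. It inferred a central transition state from that balance.

Then I take the two distances. The forecaster expected both silicon-oxygen distances to stretch from a normal bond length to nearly equal values. It expected O1-Si9 to be marginally shorter than O8-Si9 since the aldehyde oxygen should be the slightly weaker donor, but that reasoning is mistaken: the aldehyde oxygen is O1, and a weaker donor should give a longer bond to silicon.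

That is the whole forecast, and I turn to the calculation. One convention comes before any energy: unless something else is named, barriers are counted from the minimum at the reactant end of the path and given in free energy (low modes after Grimme, 1 atm), in the gas phase, at ωB97M-V/def2-TZVP//B3LYP-D3(BJ)/def2-SVP. I need one more for the bonds: by bond order is meant the Wiberg bond order in the IAO basis, by charge the IAO charge, at B3LYP-D3(BJ)/def2-SVP.

I begin with the two ends of the step. For these the calculation gives a reaction energy of 0.2 kcal/mol between the minima at the two ends of the path, in free energy (low modes after Grimme, 1 atm) at ωB97M-V/def2-TZVP//B3LYP-D3(BJ)/def2-SVP in the gas phase.

Now the climb to the saddle point. It comes out as an 8.8 kcal/mol barrier above the minimum at the reactant end of the path, in free energy (low modes after Grimme, 1 atm) at ωB97M-V/def2-TZVP//B3LYP-D3(BJ)/def2-SVP in the gas phase. The blind forecast of 14.0 kcal/mol for the barrier in free energy (low modes after Grimme, 1 atm) above the minimum at the reactant end of the path at ωB97M-V/def2-TZVP//B3LYP-D3(BJ)/def2-SVP in the gas phase proved 5.2 kcal/mol too high.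

I move on to the geometry and take the bond that forms. The path ends with O8-Si9 measuring 1.72 Å at the product end of the path. The optimised saddle point has O8-Si9 measuring 1.94 Å at the transition state. The forecast of 2.03 Å for O8-Si9 proved 0.09 Å too long, which counts as a hit.

Now the bond that breaks. The path opens with O1-Si9 measuring 1.72 Å at the reactant end of the path. The saddle point has O1-Si9 measuring 1.92 Å at the transition state. The forecast of 2.00 Å for O1-Si9 proved 0.08 Å too long, which counts as a hit. O8-Si9 at the transition state, 1.94 Å, and O1-Si9, 1.92 Å, are about the same.

I stay at the saddle point and ask about bond orders. Silicon has a bond order of 0.45 for O8-Si9 at the transition state and a bond order of 0.45 for O1-Si9. The carbon chain has a bond order of 1.32 for C3-C2 and a bond order of 1.41 for C2-C6. The two carbon-oxygen bonds have a bond order of 1.42 for C6-O1 and a bond order of 1.42 for O8-C3.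

Charges come next, atom by atom, each as a pair. The path opens with -0.52 e on O1 at the reactant end of the path, and the saddle point has -0.46 e on O1 at the transition state. For the other oxygen I pair -0.45 e on O8 at the reactant end of the path with -0.46 e on O8 at the transition state. For silicon I pair 1.15 e on Si9 at the reactant end of the path with 1.13 e on Si9 at the transition state.

One question remains: how far along the path is the saddle point? O8-Si9 stands at 61% of its change in bond order. O1-Si9 stands at 37% of its change in bond order. The two forming and breaking bonds have made 49% of their change in bond order on average, with a synchronicity of 0.76 at the transition state. The blind forecast that the transition state would be central holds: the saddle point is central.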